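`CCC[C:8]1(CCC)[N:6]=[N:3][CH2:2][S:9]1`

Two propyl groups sit on C8 of `CCC[C:8]1(CCC)[N:6]=[N:3][CH2:2][S:9]1`, which bears no hydrogen, and C2 is the ring's methylene carbon with two hydrogens. The step as drawn is `CCC[C:8]1(CCC)[N:6]=[N:3][CH2:2][S:9]1>>CCC[C-:8](CCC)[S+:9]=[CH2:2].[N:6]#[N:3]`. The step drawn here, read from left to right, is a loss of dinitrogen from a 2,5-dihydro-1,3,4-thiadiazole to a reactive thiocarbonyl ylide, which goes on to a thiirane in the Barton-Kellogg olefination. The reactant is a five-membered ring made up of C8, N6, N3, C2 and S9. Sulfur links C2 to C8 through two single bonds, and the other path round the ring runs through N3 and N6, which share a double bond, with N3 bonded to C2 and N6 bonded to C8. The product side holds two separate molecules. One is dinitrogen, `[N:6]#[N:3]`, built from N3 and N6. The other is `CCC[C-:8](CCC)[S+:9]=[CH2:2]`, an open chain in which S9 stands between C2 and C8; S9 bears a formal positive charge, and C8, with its two propyl groups, bears a formal negative charge. Each side of the step is neutral overall. C2-N3 breaks and N6-C8 breaks, which releases the nitrogen pair from the ring at both of its ends. C2-S9 rises to a double bond, and N3-N6 rises to a triple bond. No two atoms unbonded in the reactant are bonded on the product side.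

Reaction energies are differences between the separate, relaxed molecules of the two sides; all energies are electronic energies in the gas phase; the two levels differ in how the energy is computed, not in the structures: the geometries are those of B3LYP-D3(BJ)/def2-SVP. This step's reaction energy is 5.7 kcal/mol at M06-2X/def2-TZVP and 8.0 kcal/mol at ωB97M-V/def2-TZVP; the shift is +2.3 kcal/mol. Over 31 counted steps of this class, the median shift is +3.5 kcal/mol, with eight of ten between +2.2 kcal/mol and +4.1 kcal/mol; this step is among those counted and lies inside that span. With a further step of this class in hand, add 3.5 kcal/mol to its reaction energy at M06-2X/def2-TZVP to estimate the one at ωB97M-V/def2-TZVP, with a margin of 1.3 kcal/mol, as far as that span reaches from the median; what the margin covers is the shift's spread among the counted steps, not the error of either level. On this step: 5.7 kcal/mol plus 3.5 kcal/mol gives 9.2 kcal/mol; at ωB97M-V/def2-TZVP the calculation gives 8.0 kcal/mol, a gap of 1.2 kcal/mol, inside the margin.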